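`C[C:10](=[O:7])[C:8](C(F)(F)F)=[C:9]=[O:3].C1C[C:4](=[O:2])C1`

C8 carries a trifluoromethyl group and sits between the ketene carbon C9 and C10, which holds a methyl group and the carbonyl oxygen O7. In the other molecule, the carbonyl carbon C4 belongs to a four-membered ring. The step as drawn is `C[C:10](=[O:7])[C:8](C(F)(F)F)=[C:9]=[O:3].C1C[C:4](=[O:2])C1>>C[C:10]1=[C:8](C(F)(F)F)[C:9](=[O:3])[O:2][C:4]2(CCC2)[O:7]1`.

As drawn, from left to right, this step is a [4+2] cycloaddition of an alpha-oxoketene with a carbonyl compound to a 1,3-dioxin-4-one.

Two bonds form, O7-C4 and C9-O2. C4-O2, O7-C10 and C8-C9 each drop to a single bond, and C10-C8 rises to a double bond. The product holds a six-membered ring, joined at one carbon to the four-membered ring.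

The forecaster reasoned that the ketene carbon C9 would be strongly electrophilic and that the trifluoromethyl group would make the ketene a better acceptor. The forecaster reasoned that O2 would attack C9 first and that the closure at C4 would come behind it. The forecaster thought that the four-membered ring would gain from C4 turning tetrahedral, which should ease the barrier and add to the driving force. It argued that the exposed ketene end and the small ketone should ask little of the approach. The forecaster expected the step to release energy, since an ester carbonyl, an enol ether and two carbon-oxygen single bonds would replace the ketene and the ketone double bond.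

How high is the climb? The level is ωB97M-V/def2-TZVP//B3LYP-D3(BJ)/def2-SVP in the gas phase and the energies are given in electronic energy, unless something else is named; a barrier is counted from the separated molecules. The addition has a barrier of 3.5 kcal/mol in electronic energy above the separated molecules at ωB97M-V/def2-TZVP//B3LYP-D3(BJ)/def2-SVP in the gas phase. The blind forecast of 13.0 kcal/mol for the barrier in electronic energy above the separated molecules at ωB97M-V/def2-TZVP//B3LYP-D3(BJ)/def2-SVP in the gas phase came out 9.5 kcal/mol too high.

That figure is the start of a ladder. Next comes a barrier of 5.3 kcal/mol in electronic energy with zero-point energy above the separated molecules at ωB97M-V/def2-TZVP//B3LYP-D3(BJ)/def2-SVP in the gas phase. The following rung is a barrier of 4.5 kcal/mol in enthalpy above the separated molecules at ωB97M-V/def2-TZVP//B3LYP-D3(BJ)/def2-SVP in the gas phase. Above it the calculation places a barrier of 19.3 kcal/mol in free energy (harmonic, 1 atm) above the separated molecules at ωB97M-V/def2-TZVP//B3LYP-D3(BJ)/def2-SVP in the gas phase.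

The treatment of low modes after Grimme gives each vibration an entropy between that of a harmonic oscillator and that of a free rotor, closer to the rotor the softer the vibration, and it leaves zero-point energy and enthalpy harmonic. With that treatment the step shows a barrier of 19.3 kcal/mol in free energy (low modes after Grimme, 1 atm) above the separated molecules at ωB97M-V/def2-TZVP//B3LYP-D3(BJ)/def2-SVP in the gas phase.

The standard state is the last thing to change. The harmonic treatment then gives a barrier of 17.4 kcal/mol in free energy (harmonic, 1 M) above the separated molecules at ωB97M-V/def2-TZVP//B3LYP-D3(BJ)/def2-SVP in the gas phase. The low-mode treatment gives a barrier of 17.4 kcal/mol in free energy (low modes after Grimme, 1 M) above the separated molecules at ωB97M-V/def2-TZVP//B3LYP-D3(BJ)/def2-SVP in the gas phase.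

Where does the step lead? The path has a reaction energy in electronic energy between the minima at the two ends of the path at B3LYP-D3(BJ)/def2-SVP in the gas phase that comes to -20.8 kcal/mol. The calculation also finds a reaction energy in electronic energy between the minima at the two ends of the path at ωB97M-V/def2-TZVP//B3LYP-D3(BJ)/def2-SVP in the gas phase that comes to -21.8 kcal/mol. The step carries a reaction energy in electronic energy between the separate, relaxed molecules of the two sides at ωB97M-V/def2-TZVP//B3LYP-D3(BJ)/def2-SVP in the gas phase that comes to -29.1 kcal/mol. The blind forecast of -25.0 kcal/mol for the reaction energy in electronic energy between the separate, relaxed molecules of the two sides at ωB97M-V/def2-TZVP//B3LYP-D3(BJ)/def2-SVP in the gas phase came out 4.1 kcal/mol too high.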